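How far along its path does the saddle point of this step lie, and where does that stand among the steps of its class?

In `O=c1o[cH:7][c:3](C(F)(F)F)[cH:8][cH:4]1` the trifluoromethyl group sits on C3, and C3 stands between the ring carbons C7 and C8. C7 carries one hydrogen and is bonded to the ring oxygen. C4 carries one hydrogen and is bonded to the carbonyl carbon. C8 carries one hydrogen and links C3 to C4. In `COB(OC)[C:9]#[CH:2]` a boron atom with two methoxy groups sits on C9, and C2 is the terminal carbon with its one hydrogen. The reaction as drawn is `O=c1o[cH:7][c:3](C(F)(F)F)[cH:8][cH:4]1.COB(OC)[C:9]#[CH:2]>>COB(OC)[C:9]1=[CH:2][C@@H:4]2C(=O)O[C@H:7]1[C:3](C(F)(F)F)=[CH:8]2`. The step drawn here, read from left to right, is a Diels-Alder reaction of a 2-pyrone with an alkyne.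

The pyrone is a six-membered ring that holds one oxygen and one carbonyl carbon. Its reacting ends are C4 and C7, and two ring atoms separate them on each way round. The alkyne reacts through C2 and C9. Two bonds form: C4-C2 joins the terminal carbon of the alkyne to the ring carbon beside the carbonyl carbon, and C7-C9 joins the boron-bearing carbon to the ring carbon beside the ring oxygen. No bond breaks in this step. C3-C7 drops to a single bond, C4-C8 drops to a single bond, and C8-C3 rises to a double bond. C2-C9 goes from a triple to a double bond.

The product `COB(OC)[C:9]1=[CH:2][C@H:4]2[CH:8]=[C:3](C(F)(F)F)[C@@H:7]1OC2=O` has C4 and C7 joined by three bridges of two atoms each: C2 and C9, C3 and C8, and the carbonyl carbon with the ring oxygen. The ring ester therefore stays in the product as one of the bridges. The trifluoromethyl group stays on C3, and the boron group stays on C9, so C7 now has both of these substituted carbons as neighbours, along with the ring oxygen and its hydrogen. C4 has C2, C8, the carbonyl carbon and its hydrogen. The two forming bonds differ at their ends as drawn: C4-C2 joins two carbons that each carry a hydrogen, while C7-C9 joins a carbon carrying a hydrogen to a carbon carrying boron.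

At B3LYP-D3(BJ)/def2-SVP in the gas phase: electronic energies, counted from the complex of the two partners; a bond's progress is the share made of its change in Wiberg bond order between the path's two ends. 24.7 kcal/mol is the barrier, -25.1 kcal/mol the reaction energy. The saddle point in numbers: C4-C2 2.07 Å (bond order 0.42) and C7-C9 2.27 Å (bond order 0.32). The 234 steps of its class, computed alike, have a median of 33% for how far the two forming bonds have come at the saddle point, and eight of ten lie between 31% and 35%; here it is 38% on the mean: this step lies over the upper end of that span. Cut in two at their median reaction energy, -32.0 kcal/mol, these steps part so: the more downhill half has its saddle points at a median of 32%, the other half at 34%: in this class the bonds have come less far at the saddle points of the more downhill steps; this step is of the less downhill half. Its class beside two others computed alike, in the order of their median reaction energies; each gives that median and the median of how far the bonds have come at the saddle points: a 1,3-dipolar cycloaddition of an azide to an alkyne, 156 steps: -66.5 kcal/mol, 22%; this step's class, 234 steps: -32.0 kcal/mol, 33%; a cheletropic loss of sulfur dioxide from a 3-sulfolene to a diene, 495 steps: +1.0 kcal/mol, 54%. In this step's class the bonds have come within 2 points of the class's median in eight of ten or more of the steps: so much to allow for on a next step of the class; less far the more downhill that next step is. At the more reliable ωB97M-V/def2-TZVP the median reaction energy for the cheletropic loss of sulfur dioxide from a 3-sulfolene to a diene would be about +14 kcal/mol in place of +1.0 kcal/mol.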